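Notes for later, this step as drawn: `C[N+:7](=[CH2:8])[N-:5]C(=O)C(F)(F)F.CC[C:9]#[CH:3]>>CC[C:9]1=[CH:3][N:5](C(=O)C(F)(F)F)[N:7](C)[CH2:8]1`. As drawn, from left to right, this step is a 1,3-dipolar cycloaddition of an azomethine imine to an alkyne.

Groups at the reacting atoms come first. In the azomethine imine `[CH2:8]=[N+:7](C)[N-:5]C(=O)C(F)(F)F`, N7 carries the positive charge and a methyl group, and it is double-bonded to C8, a methylene end. N5 carries the negative charge and a trifluoroacetyl group, with the carbonyl carbon of that group bonded directly to N5. N7 stands between the two reacting ends, C8 and N5. The alkyne `[CH:3]#[C:9]CC` is a terminal one with four carbons: C9 carries an ethyl group, C3 carries a hydrogen, and a triple bond joins the two. The right side of the arrow is a single neutral molecule, `CC[C:9]1=[CH:3][N:5](C(=O)C(F)(F)F)[N:7](C)[CH2:8]1`, and it contains a five-membered ring. Two new bonds appear on that side. C8-C9 forms, joining the methylene end to the ethyl-bearing alkyne carbon. N5-C3 forms, joining the acylated nitrogen to the alkyne carbon with the hydrogen. C8-N7 drops to a single bond, and C9-C3 drops to a double bond. As drawn, no pair of atoms loses its bond outright. The formal charges on N7 and N5 are absent on the product side.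

In this class two molecules become one; a single level serves throughout, B3LYP-D3(BJ)/def2-SVP in the gas phase, for geometries and harmonic frequencies too; a reaction energy here is the product side's energy less the reactant side's, taken between the separate, relaxed molecules of the two sides. In electronic energy the reaction energy is -60.6 kcal/mol, with zero-point energy -56.4 kcal/mol: this step's correction comes to +4.2 kcal/mol. Zero-point energy is what vibrations hold even at absolute zero; two molecules end as one, so free motion has turned into further vibrations, and the product side holds more zero-point energy. Whatever the class, over 22,029 computed steps in which two molecules become one, the largest with 28 non-hydrogen atoms, the median correction is +4.5 kcal/mol, four in five from +3.4 kcal/mol to +5.6 kcal/mol; for a similar step of a class not counted here: add 4.5 kcal/mol to its electronic reaction energy; margin 1.1 kcal/mol. That count is mostly of cycloadditions, though, and a whole class of any kind can lie outside its margin. In this one class 137 steps are counted: median correction +4.4 kcal/mol, four fifths of them between +4.0 kcal/mol and +4.7 kcal/mol; the step told here stands inside that range. Knowing the class sharpens the estimate: add 4.4 kcal/mol to the electronic reaction energy of a further step to reach the one with zero-point energy, margin 0.4 kcal/mol (how far that range reaches from its median); such a margin covers the correction alone and says nothing of how accurate either reaction energy is. On this step the coarser rule gives -56.1 kcal/mol against -56.4 kcal/mol computed: 0.3 kcal/mol apart, inside the coarser rule's margin of 1.1 kcal/mol. With the class known, -60.6 kcal/mol plus 4.4 kcal/mol comes to -56.2 kcal/mol, which leaves 0.2 kcal/mol to the computed -56.4 kcal/mol, inside the class's margin of 0.4 kcal/mol; on this step the class's rule is the closer of the two.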